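Student: When this bromophenyl triene closes to a cyclohexadiene, what happens along the way, and where on the path does the top of the barrier sit?

Tutor: Let us begin at the reactant end, with the open chain as it is drawn, `Brc1ccc([C:8](/[CH:5]=[CH:6]\[CH:7]=[CH2:1])=[CH2:2])cc1`. Walk along it. C1 is a terminal methylene carbon, double-bonded to C7. C7 is joined by a single bond to C6, and C6 is double-bonded to C5. C5 is joined by a single bond to C8, and C8 carries two things: the bromophenyl ring and a double bond to the other terminal methylene carbon, C2. That makes three double bonds in a row, with C1 and C2 as the two ends of the chain and no bond between them.

Now look at the product, `Brc1ccc([C:8]2=[CH:5][CH:6]=[CH:7][CH2:1][CH2:2]2)cc1`. C1 and C2 are bonded, so a six-membered ring has closed, and both are now saturated methylene carbons. The rest of the chain has traded places. C1-C7 drops to a single bond, and so do C6-C5 and C8-C2. C7-C6 rises to a double bond, and so does C5-C8. One bond forms, none breaks, and five change their order. The bromophenyl group stays on C8 throughout.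

That leaves the questions which the drawings cannot settle. How close are C1 and C2 at a given place on the path, and how much of a bond is there between them? Where does the transition state lie? How high is it?

Two conventions are needed for this. On bonding, by bond order is meant the Wiberg bond order in the IAO basis. On energies, barriers are counted from the minimum at the reactant end of the path; unless something else is named they are given in electronic energy, in the gas phase, at B3LYP-D3(BJ)/def2-SVP.

Start near the beginning of the stretch and look at the gap between the two methylene ends: at 2% of the stretch of the path in which the bonds change the electronic energy at B3LYP-D3(BJ)/def2-SVP in the gas phase is 6.7 kcal/mol above the minimum at the reactant end of the path, with C1-C2 at 2.83 Å (bond order 0.06).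

The next thing to find is the top of the path. In the calculation, the transition state comes at 50% of the stretch of the path in which the bonds change, and judged by how far the bond changes have come, the transition state is central. For the new bond itself, C1-C2 reaches half of its change at 55% of the stretch of the path in which the bonds change. As to whether the route has any resting place on it, the path runs in one stage.

Now go past the top and look at the same pair of atoms again, on the product side: at 76% of the stretch of the path in which the bonds change the electronic energy at B3LYP-D3(BJ)/def2-SVP in the gas phase is 8.1 kcal/mol above the minimum at the reactant end of the path, with C1-C2 at 1.94 Å (bond order 0.81).

What remains is the height of the top. For the path we have just followed, the computed value is a barrier of 18.6 kcal/mol in electronic energy above the minimum at the reactant end of the path at B3LYP-D3(BJ)/def2-SVP in the gas phase. A second energy evaluation on the same geometries yields a barrier of 23.2 kcal/mol in electronic energy above the minimum at the reactant end of the path at ωB97M-V/def2-TZVP//B3LYP-D3(BJ)/def2-SVP in the gas phase.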